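`C[CH:5](C)[O:9]/[CH:4]=[N:7]/N`

Look at the reactant with me. C5 carries two methyl groups and is bonded to O9. O9 sits on C4, which carries one hydrogen. C4 is double-bonded to N7, and N7 carries an amino group. The step as drawn is `C[CH:5](C)[O:9]/[CH:4]=[N:7]/N>>C[CH:5](C)[N:7](N)[CH:4]=[O:9]`.

What has moved? The isopropyl group, C5 with its two methyl groups, has gone from oxygen to nitrogen, and the amino group stays on N7. So C5-N7 forms and C5-O9 breaks in the same step. C4-O9 rises to a double bond, and C4-N7 drops to a single bond. At the saddle point, the reacting atoms C5, O9, C4 and N7 form a ring of four atoms.

The saddle point and the minima on both sides were optimised at B3LYP-D3(BJ)/def2-SVP, and every other level you meet here is a single point on those geometries. That leaves you two questions. What does going to another level do to the barrier? And how high is the barrier at each level? Barriers are counted from the minimum at the reactant end of the path; unless something else is named they are given in electronic energy, in the gas phase, at B3LYP-D3(BJ)/def2-SVP.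

Take the two other levels in turn. In electronic energy in the gas phase, the change from B3LYP-D3(BJ)/def2-SVP to M06-2X/def2-TZVP//B3LYP-D3(BJ)/def2-SVP raises the barrier, counted from the minimum at the reactant end of the path, by 8.3 kcal/mol. Now the second one: in electronic energy in the gas phase, the change from B3LYP-D3(BJ)/def2-SVP to ωB97M-V/def2-TZVP//B3LYP-D3(BJ)/def2-SVP raises the barrier, counted from the minimum at the reactant end of the path, by 4.3 kcal/mol.

And the barriers themselves? Here they are in the same order, with the geometry's own level at the head. On the geometries optimised at B3LYP-D3(BJ)/def2-SVP, the saddle point's and those of the minima on both sides, the barrier in electronic energy above the minimum at the reactant end of the path in the gas phase comes to 53.3 kcal/mol at B3LYP-D3(BJ)/def2-SVP, 61.6 kcal/mol at M06-2X/def2-TZVP and 57.5 kcal/mol at ωB97M-V/def2-TZVP.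

Now the two ends of the path. What separates them at each level? The calculation puts a -14.4 kcal/mol reaction energy in electronic energy between the minima at the two ends of the path at B3LYP-D3(BJ)/def2-SVP in the gas phase on this step. Next comes a -11.8 kcal/mol reaction energy in electronic energy between the minima at the two ends of the path at M06-2X/def2-TZVP//B3LYP-D3(BJ)/def2-SVP in the gas phase. Last comes a -13.1 kcal/mol reaction energy in electronic energy between the minima at the two ends of the path at ωB97M-V/def2-TZVP//B3LYP-D3(BJ)/def2-SVP in the gas phase.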